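`[Pd+:4]([c:1]1n(C2CCOCC2)c2ncnc(C#Cc3ccccc3)c2n1)(<-[OH:5][B-:3](O)([c:2]1ccc(F)cc1)O)<-[P:6](C)(C(C)(C)C)C(C)(C)C`

Next to Pd4 sit the heteroaryl carbon C1, the phosphorus P6 and the hydroxyl oxygen O5. Here is the step on the board: `[Pd+:4]([c:1]1n(C2CCOCC2)c2ncnc(C#Cc3ccccc3)c2n1)(<-[OH:5][B-:3](O)([c:2]1ccc(F)cc1)O)<-[P:6](C)(C(C)(C)C)C(C)(C)C>>[Pd:4](<-[P:6](C(C)(C)C)(C)C(C)(C)C)([c:2]1ccc(F)cc1)([c:1]1nc2c(ncnc2C#Cc2ccccc2)n1C1CCOCC1)<-[OH:5][B:3](O)O` C1 belongs to a fused purine-like ring system that carries an oxane ring on nitrogen and a phenylethynyl arm on carbon. O5 leads on to B3, and B3 also holds two hydroxyl groups and the fluorophenyl carbon C2. We mark a positive charge on Pd4 and a negative charge on B3. The phosphine is di-tert-butylmethylphosphine, bound through P6. The step is an aryl transfer from boron to palladium (a transmetalation). The drawing leaves it out, but C2 bridges B3 and Pd4 from the start. Energies and structures were obtained with OrbMol v2, which is a neural network potential. The bond Pd4-C2 is completed, and C2-B3 is lost. This is one step of the cycle, from a complex treated as formed. We put the forecast up first, ahead of any calculated value.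

The forecaster took palladium for an electron-poor cationic centre, held by the electron-rich bulky phosphine, the heteroaryl carbon and the hydroxyl oxygen, with the ipso carbon of the fluorophenyl group only loosely filling the site opposite phosphorus. The anionic borate, it reasoned, already held a polarised, electron-rich carbon–boron bond, and the fluorine would hardly slow the transfer. The motion it pictured was small: the ipso carbon slid from a loose contact into a full bond while boron relaxed towards neutral boric acid, still attached through the oxygen, with little reorganisation at the other ligands. Setting that carbon opposite the phosphine carried some strain, and on those grounds it settled on a modest barrier. Losing the charge separation and gaining a strong metal–aryl bond, tempered by the loss of the boron–carbon bond, looked clearly downhill towards a neutral diaryl palladium holding a weakly attached boric acid. It placed the saddle point early to middling, with the palladium–carbon distance already only slightly beyond the final bond and the boron–carbon bond partly stretched.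

Now we write up what the calculation gives. The potential approximates ωB97M-V/def2-TZVPD. We begin with the carbon arriving at the metal. Pd4-C2 is 2.33 Å in the first minimum, 2.13 Å at the saddle point and 2.06 Å in the second minimum. The guess of 2.20 Å for the forming bond at the transition state ended up 0.07 Å too long. Then we follow the carbon as it leaves boron. C2-B3 goes from 1.65 Å in the first minimum to 2.04 Å in the transition state. The forecast of 1.90 Å for the breaking bond at the saddle point came out 0.14 Å too short. At the transition state the four atoms on Pd4 pair off, C2 across from P6 and O5 across from C1. Pd4-C1 passes from 1.96 Å through 1.97 Å at the saddle point to 1.95 Å. Pd4-O5 moves from 2.12 Å in the first minimum to 2.15 Å at the saddle point. The angle C1-Pd4-C2 is 99° in the first minimum, 87° in the transition structure and 86° in the second minimum. The angle C1-Pd4-O5 runs from 166° through 165° in the transition structure to 174°. Now the energies. Gas-phase electronic energy is meant, counted from the first minimum. We read a climb of 11.8 kcal/mol to the saddle point. The path was traced from one starting conformer. On the barrier the forecaster offered 8.0 kcal/mol, which is 3.8 kcal/mol too low. The second minimum sits 6.7 kcal/mol below the first. We also write down a return barrier of 18.5 kcal/mol. The guess for the end minus the start, -19.0 kcal/mol, turned out 12.3 kcal/mol too low.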